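`O=[C:11]1[C@H:2]2[CH:6]=[C:9](C(F)(F)F)[C@@H:3]([O:5]1)[C:1](c1ccccn1)=[CH:4]2`

A: Read the reactant first. C3 carries the ring oxygen O5, and its two carbon neighbours are C1, which bears the pyridyl group, and C9, which bears the trifluoromethyl group. C2 carries the carbonyl carbon C11, and its neighbours C4 and C6 each bear one hydrogen. The step as drawn is `O=[C:11]1[C@H:2]2[CH:6]=[C:9](C(F)(F)F)[C@@H:3]([O:5]1)[C:1](c1ccccn1)=[CH:4]2>>O=[C:11]=[O:5].FC(F)(F)[c:9]1[cH:6][cH:2][cH:4][c:1](-c2ccccn2)[cH:3]1`.

B: Put a name to it.

A: The step drawn here, read from left to right, is a retro-Diels-Alder loss of carbon dioxide from the bicyclic adduct of a 2-pyrone and an alkyne.

B: Which bonds go?

A: C2-C11 breaks and C3-O5 breaks, so C11 and O5 leave with the carbonyl oxygen as carbon dioxide. The six-membered carbon ring made of C1, C4, C2, C6, C9 and C3 ends up as a benzene ring carrying the pyridyl group and the trifluoromethyl group.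

B: What would someone expect who has only these drawings?

A: The forecaster reasoned that both bonds would break in one concerted event and that a single stage would carry the path. The forecaster expected the two bonds to be unalike. It reasoned that the carbon-oxygen bond at C3 would be the weaker one and that the departing oxygen could share its charge with the carbonyl. It argued, mistakenly, that the pyridyl group on C1 could help that end by conjugation; in fact C1 is the middle carbon of the allyl unit, so a charge at C3 cannot spread into that group. It thought, also mistakenly, that C2 would have no such help; in fact a charge at C2 could spread into the pyridyl group through the C1-C4 double bond. The forecaster concluded that C3-O5 would change ahead of C2-C11. The forecaster reasoned that the product side would lie so low that the transition state should be early. It also guessed a figure for the barrier.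

Now the calculation. What follows is electronic energy at B3LYP-D3(BJ)/def2-SVP in the gas phase wherever nothing else is named, with each barrier counted from the minimum at the reactant end of the path. Bond orders are Wiberg bond orders in the IAO basis and charges are IAO charges.

B: Where do C2-C11 and C3-O5 stand on the way up?

A: At 26% of the stretch of the path in which the bonds change the electronic energy at B3LYP-D3(BJ)/def2-SVP in the gas phase is 14.3 kcal/mol above the minimum at the reactant end of the path, with C2-C11 at 1.71 Å (bond order 0.71), C3-O5 at 1.82 Å (0.59).

B: Where does the transition state lie?

A: The transition state comes at 35% of the stretch of the path in which the bonds change. The blind forecast that the transition state would be early does not hold: judged by how far the bond changes have come at the transition state, 40% on average (under 40% early, over 60% late), the transition state is central; the per cent of the stretch says where it lies on the way, which is another measure.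

B: Do C2-C11 and C3-O5 change together or one after the other?

A: The blind forecast that C3-O5 would change before C2-C11 along the path has the numbers leaning in its favour: they put C3-O5 ahead, though not by enough on every measure for a firm call. C3-O5 is half changed at 37% of the stretch of the path in which the bonds change, and C2-C11 is half changed at 48% of that stretch.

B: How many stages does the path run in?

A: The blind forecast that the path would run in one stage holds: along the path the bonds change in one stage.

B: Where do C2-C11 and C3-O5 stand past the transition state?

A: At 95% of the stretch of the path in which the bonds change the electronic energy at B3LYP-D3(BJ)/def2-SVP in the gas phase is 21.1 kcal/mol below the minimum at the reactant end of the path, with C2-C11 at 2.36 Å (bond order 0.08), C3-O5 at 2.32 Å (0.03). The point at 95% of that stretch is not the path's end: its energy stands 32.0 kcal/mol above the minimum at the product end of the path. The step has a -53.1 kcal/mol reaction energy in electronic energy between the minima at the two ends of the path at B3LYP-D3(BJ)/def2-SVP in the gas phase.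

B: And the height of the barrier?

A: The calculation gives a barrier in electronic energy above the minimum at the reactant end of the path at ωB97M-V/def2-TZVP//B3LYP-D3(BJ)/def2-SVP in the gas phase that comes to 20.1 kcal/mol. It also gives a barrier in electronic energy above the minimum at the reactant end of the path at B3LYP-D3(BJ)/def2-SVP in the gas phase that comes to 15.6 kcal/mol. The blind forecast of 27.0 kcal/mol for the barrier in electronic energy above the minimum at the reactant end of the path at B3LYP-D3(BJ)/def2-SVP in the gas phase came out 11.4 kcal/mol too high.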